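We begin with what the forecaster has in front of it: the drawn structures, the bonds that change, the level, the medium and the question asked. It has no number of the calculation, and we hold those back for a moment too.

On the board we write `CC(C)c1onc(-c2c(Cl)cccc2Cl)c1COc1ccc(-c2ccc3oc([C:8](=O)[O-:9])cc3c2)cc1.[CH3:1][Br:6]>>CC(C)c1onc(-c2c(Cl)cccc2Cl)c1COc1ccc(-c2ccc3oc([C:8](=O)[O:9][CH3:1])cc3c2)cc1.[Br-:6]`.

The step drawn here, read from left to right, is a displacement of halide from an alkyl halide by a carboxylate.

Reading the drawing, the substrate carries its formal negative charge on O9, in the carboxylate group at C8, and the bromomethane is the one carbon C1 bearing bromine. Two bonds are at stake: O9-C1 forms and C1-Br6 breaks. In the product the carboxylate has become a methyl ester, and bromide stands alone as an anion.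

What would one say from the structures alone? The forecaster pictured one backside displacement at the methyl carbon. It reasoned that the two partners would be held together in a well of their own, and that the climb out of that well would count in full. It reasoned that a carboxylate should be a rather weak nucleophile and, mistakenly, that the benzofuran ring should spread its charge further; in fact resonance shares that charge between the carboxylate oxygens and cannot carry it into the ring on C8. The forecaster concluded that this anion should be slightly less reactive than a simple alkyl carboxylate. The forecaster expected an overall release of energy, and it reasoned that the transition state should lean somewhat toward the reactants. The forecaster judged that C1-Br6 should be stretched beyond its normal length, and that O9-C1 should stand clearly longer than in the ester.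

Now we turn to the calculation.

OrbMol v2 mimics ωB97M-V/def2-TZVPD; it is a neural network potential and no DFT calculation; only one starting conformer was followed.

Unless something else is named, barriers are counted from the complex of the two partners and given in electronic energy, in the gas phase, from OrbMol v2.

How high is the climb? The calculation finds a barrier of 15.3 kcal/mol. The blind forecast of 16.0 kcal/mol for the barrier turned out 0.7 kcal/mol too high, which counts as a hit.

What do the bonds look like at the saddle point? By bond order is meant the Wiberg bond order from GFN2-xTB, by charge the GFN2-xTB charge, on the potential's geometries. In that picture we read a bond order of 0.33 for O9-C1 at the transition state and a bond order of 0.57 for C1-Br6. O9 is also bonded to C8, and the same structure has a bond order of 1.36 for C8-O9. Between the partners, the substrate has given up charge at the transition state, and the bromomethane has taken up charge at the transition state.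

Last come the lengths. The bromomethane on the reactant side has C1-Br6 at 1.96 Å at the reactant end of the path, and the saddle point has C1-Br6 at 2.40 Å at the transition state. The forecast of 2.30 Å for C1-Br6 turned out 0.10 Å too short, which counts as a hit.

On the other bond, the ester in the product has O9-C1 at 1.43 Å at the product end of the path, and the saddle point has O9-C1 at 1.99 Å at the transition state. The forecast of 2.02 Å for O9-C1 turned out 0.03 Å too long, which counts as a hit.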